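`C[Si-:9](C)[S@@H+:8]CCc1ccccc1Cl`

The question: starting from the structures of the step below, how high is its barrier at each level of theory used, and what does each level do to the barrier obtained at the level of the geometry?

Two methyl groups stand on Si9, which carries a formal negative charge. Its neighbour S8 carries a formal positive charge, the hydrogen H8 and a two-carbon chain that ends on a benzene ring, with a chlorine on the ring carbon next to the chain. The step as drawn is `C[Si-:9](C)[S@@H+:8]CCc1ccccc1Cl>>C[SiH:9](C)[S:8]CCc1ccccc1Cl`. On the right both formal charges are gone, the former H8 stands on Si9 and S8 keeps the chain. So S8-H8 breaks and Si9-H8 forms in the same step.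

As drawn, from left to right, this step is a shift of a hydrogen from sulfur to silicon in the Lewis adduct of a silylene with a single thiol molecule, the second half of the insertion into the S-H bond, computed in the gas phase.

The saddle point and the minima on both sides were optimised at B3LYP-D3(BJ)/def2-SVP, and each other level in this answer is a single point on those structures. What does each of these levels do to the barrier? What height does each one then give? Here the level is B3LYP-D3(BJ)/def2-SVP in the gas phase, energies are told in electronic energy and a barrier is measured from the reactant at its lowest located minimum, save where something else is named.

Begin with the level that differs in basis set alone: from B3LYP-D3(BJ)/def2-SVP to B3LYP-D3(BJ)/def2-TZVP//B3LYP-D3(BJ)/def2-SVP the barrier, counted from the reactant at its lowest located minimum, rises by 1.4 kcal/mol; both barriers are in electronic energy in the gas phase. Two other levels keep that basis set and change the functional. For the first of them, from B3LYP-D3(BJ)/def2-SVP to PBE0-D3(BJ)/def2-TZVP//B3LYP-D3(BJ)/def2-SVP the barrier, counted from the reactant at its lowest located minimum, rises by 1.4 kcal/mol; both barriers are in electronic energy in the gas phase. For the second, from B3LYP-D3(BJ)/def2-SVP to ωB97M-V/def2-TZVP//B3LYP-D3(BJ)/def2-SVP the barrier, counted from the reactant at its lowest located minimum, rises by 4.9 kcal/mol; both barriers are in electronic energy in the gas phase. One level uses the basis set of the geometry's own level with another functional: from B3LYP-D3(BJ)/def2-SVP to ωB97X-D/def2-SVP//B3LYP-D3(BJ)/def2-SVP the barrier, counted from the reactant at its lowest located minimum, rises by 2.2 kcal/mol; both barriers are in electronic energy in the gas phase. The remaining level differs in both respects: from B3LYP-D3(BJ)/def2-SVP to M06-2X/6-31G(d)//B3LYP-D3(BJ)/def2-SVP the barrier, counted from the reactant at its lowest located minimum, rises by 4.9 kcal/mol; both barriers are in electronic energy in the gas phase.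

Now the heights themselves, in the same order of levels. The reference is a barrier of 9.3 kcal/mol in electronic energy above the reactant at its lowest located minimum at B3LYP-D3(BJ)/def2-SVP in the gas phase. The same functional with the other basis set gives a barrier of 10.7 kcal/mol in electronic energy above the reactant at its lowest located minimum at B3LYP-D3(BJ)/def2-TZVP//B3LYP-D3(BJ)/def2-SVP in the gas phase. The first of the two other functionals on that basis set gives a barrier of 10.7 kcal/mol in electronic energy above the reactant at its lowest located minimum at PBE0-D3(BJ)/def2-TZVP//B3LYP-D3(BJ)/def2-SVP in the gas phase. The second gives a barrier of 14.2 kcal/mol in electronic energy above the reactant at its lowest located minimum at ωB97M-V/def2-TZVP//B3LYP-D3(BJ)/def2-SVP in the gas phase. The level that shares the basis set of the geometry gives a barrier of 11.5 kcal/mol in electronic energy above the reactant at its lowest located minimum at ωB97X-D/def2-SVP//B3LYP-D3(BJ)/def2-SVP in the gas phase, and the level that differs in both respects gives a barrier of 14.2 kcal/mol in electronic energy above the reactant at its lowest located minimum at M06-2X/6-31G(d)//B3LYP-D3(BJ)/def2-SVP in the gas phase.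

The ends of the path remain: what energy separates the reactant from the product, with the former H8 now on Si9? The level of the geometry returns a reaction energy that comes to -54.0 kcal/mol in electronic energy between the reactant and the product, each at its lowest located minimum at B3LYP-D3(BJ)/def2-SVP in the gas phase. Its partner with the other basis set returns a reaction energy that comes to -53.9 kcal/mol in electronic energy between the reactant and the product, each at its lowest located minimum at B3LYP-D3(BJ)/def2-TZVP//B3LYP-D3(BJ)/def2-SVP in the gas phase. The two other functionals on that basis set come with a reaction energy that comes to -54.9 kcal/mol in electronic energy between the reactant and the product, each at its lowest located minimum at PBE0-D3(BJ)/def2-TZVP//B3LYP-D3(BJ)/def2-SVP in the gas phase and a reaction energy that comes to -55.6 kcal/mol in electronic energy between the reactant and the product, each at its lowest located minimum at ωB97M-V/def2-TZVP//B3LYP-D3(BJ)/def2-SVP in the gas phase. The order closes with a reaction energy that comes to -57.3 kcal/mol in electronic energy between the reactant and the product, each at its lowest located minimum at ωB97X-D/def2-SVP//B3LYP-D3(BJ)/def2-SVP in the gas phase and a reaction energy that comes to -56.3 kcal/mol in electronic energy between the reactant and the product, each at its lowest located minimum at M06-2X/6-31G(d)//B3LYP-D3(BJ)/def2-SVP in the gas phase.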